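The bonds to be made and broken are read from the labelled reaction, `O=[C:4]=[CH:8]Cl.FC(F)C[CH:9]=[O:1]>>O=[C:4]1[C@@H:8](Cl)[C@H:9](CC(F)F)[O:1]1`. Two bonds form: C8-C9 and C4-O1. C8-C4 drops to a single bond, and C9-O1 drops to a single bond. Neither of these two is severed: each of the two atom pairs stays joined in the product. One partner is chloroketene, `O=[C:4]=[CH:8]Cl`. Its carbon C4 carries a terminal oxygen through one double bond and is joined to C8 through another, and C8 bears the chlorine and one hydrogen. The other partner is the aldehyde `[O:1]=[CH:9]CC(F)F`. Its carbonyl carbon C9 bears one hydrogen and a two-carbon chain, a methylene group joined to a difluoromethyl end, and its carbonyl oxygen is O1. The drawn product, `O=[C:4]1[O:1][C@@H:9](CC(F)F)[C@@H:8]1Cl`, is a beta-lactone and holds a ring of four atoms, three carbons and one oxygen. Going round this ring, C4 is joined to C8, C8 to C9, C9 to O1, and O1 to C4. Each partner supplies two ring atoms: C4 and C8 come from the ketene, C9 and O1 from the aldehyde. The chlorine-bearing C8 is joined to the carbonyl carbon C9, and the central ketene carbon C4 is joined to the carbonyl oxygen O1. C4 keeps its double bond to the oxygen outside the ring, which makes it the carbonyl carbon of a cyclic ester. C8 keeps its chlorine and hydrogen, C9 keeps its hydrogen and side chain, and both are stereocentres as drawn. No hydrogen moves, no atom leaves, and no structure carries a formal charge: two molecules add to give one. What the structures leave open is the height of the barrier on the way to this ring.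

Each number in a solvent rests on single points at the gas-phase geometries, in electronic energy at B3LYP-D3(BJ)/def2-SVP, and is set against the gas phase; the barrier is counted from the complex of the two partners; up to 0.5 kcal/mol counts as about the same. The calculation finds a barrier of 18.6 kcal/mol in the gas phase for this step. The conductor-like model lowers the barrier by 1.2 kcal/mol in acetonitrile and lowers it by 0.5 kcal/mol in toluene: the second counts as about the same as in the gas phase. SMD lowers the barrier by 2.0 kcal/mol in acetonitrile and lowers it by 1.0 kcal/mol in toluene. For acetonitrile SMD leaves the barrier 0.8 kcal/mol below the conductor-like model's, the larger of the two gaps between the models. By charge is meant the IAO charge. The labelled atoms are the ketene carbons C4 and C8, the aldehyde carbon C9 and the aldehyde oxygen O1: C8-C9 and C4-O1 form between them, C8-C4 drops to a single bond, and C9-O1 drops to a single bond. The labelled atoms bear about as much charge, whatever its sign, at the transition state as at the reactant end of the path. In every 100 steps computed alike whose labelled atoms bear about as much charge, signs aside, at the transition state, acetonitrile in the conductor-like model lowers the barrier in 51, raises it in 16 and leaves it about the same in 33: this step belongs to the 51 with the lower barrier; in SMD acetonitrile lowers this step's barrier.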